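What could the forecaster see? It had the drawn structures, the bonds that change, the level, the medium and the question. It had no number of the calculation: no length, no bond order, no energy.

As drawn, from left to right, this step is a 1,3-dipolar cycloaddition of an azomethine ylide to an alkene.

Partner A is `C=C/[CH:1]=[N+:4](/[CH2-:3])C`, which bears C1, C3 and N4, and partner B is `[CH2:2]=[CH:6]OC`, which bears C2 and C6.

Read off the drawings, C1 carries a vinyl group, C3 is a methylene end, N4 carries a methyl group, C6 carries the methoxy group and C2 is a terminal methylene. C1-C2 and C3-C6 are the bonds that must form, and the product holds a ring of five atoms: C1, C2, C6, C3 and N4.

What can be reasoned from this alone? The forecaster judged partner B to be an electron-rich alkene. It reasoned, probably wrongly, that the main orbital interaction would be donation from partner B into the empty orbital of partner A; such an ylide is itself electron-rich and usually acts as the donor. The accepting orbital was expected to be largest at C1 because the vinyl group would extend the conjugation (probably a mistake, as that conjugation tends to leave it larger at C3). The donating orbital should be largest at C2. From this pairing the forecaster concluded that C1-C2 would run well ahead of C3-C6. The transition state should then show C1-C2 distinctly shorter than C3-C6. On the height of the barrier, partner A was thought to be a very reactive dipole. The forecaster, again taking this dipole for an acceptor though it is chiefly a donor, judged that partner B would suit it reasonably well, and that this match should fix its figure for the barrier. It concluded that such a barrier and such long forming bonds should mean an early transition state. The structure should resemble two associated reactants far more than the product ring.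

Now the questions, one at a time. Where do the reacting atoms stand at the saddle point? Begin with the pair at C1 and C2. The optimised structure has C1-C2 measuring 2.38 Å at the transition state. The forecast of 2.15 Å for C1-C2 was 0.23 Å too short.

The pair at C3 and C6 needs the same test. The calculation finds C3-C6 measuring 2.38 Å. The forecast of 2.45 Å for C3-C6 was 0.07 Å too long, which counts as a hit.

A distance needs a yardstick, and the product supplies one. The finished ring carries C1-C2 measuring 1.55 Å at the product end of the path and C3-C6 measuring 1.56 Å.

Distance is still an indirect witness. How much bond is present at the saddle point? By bond order is meant the Wiberg bond order in the IAO basis, at B3LYP-D3(BJ)/def2-SVP. The two new contacts carry a bond order of 0.27 for C1-C2 at the transition state and a bond order of 0.30 for C3-C6. What of the three bonds already present in the partners? They stand at a bond order of 1.26 for C1-N4, a bond order of 1.28 for N4-C3 and a bond order of 1.57 for C2-C6.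

Progress needs each forming bond set against its start and its finish. C1-C2 stands at 28% of its change in bond order, and C3-C6 stands at 30% of its change in bond order. The forecast that C1-C2 would run well ahead of C3-C6 and be distinctly shorter does not hold. On average the two forming bonds stand at 29% of their change in bond order. The blind forecast that the transition state would be early holds: this is an early transition state.

That leaves the energy, which has to be tied to a reference before anything can be read from it. What follows is electronic energy at PBE0-D3(BJ)/def2-TZVP on geometries from B3LYP-D3(BJ)/def2-SVP in the gas phase wherever nothing else is named, with each barrier counted from the separated molecules. How far down does the whole step go? The step as a whole has a reaction energy in electronic energy between the separate, relaxed molecules of the two sides at PBE0-D3(BJ)/def2-TZVP//B3LYP-D3(BJ)/def2-SVP in the gas phase that comes to -61.7 kcal/mol.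

What does the saddle point cost on the way? Each partner has to be bent out of its relaxed form, and the bent partners then interact. The 8.3 kcal/mol of electronic energy to distort partner A, the 8.4 kcal/mol of electronic energy to distort partner B and the electronic interaction energy of -14.3 kcal/mol between them add up to the barrier of 2.4 kcal/mol in electronic energy above the separated molecules at B3LYP-D3(BJ)/def2-SVP in the gas phase.

One height is still missing, the one on the reference named above. The calculation arrives at a barrier of 3.3 kcal/mol in electronic energy above the separated molecules at PBE0-D3(BJ)/def2-TZVP//B3LYP-D3(BJ)/def2-SVP in the gas phase. The blind forecast of 10.0 kcal/mol for the barrier in electronic energy above the separated molecules at PBE0-D3(BJ)/def2-TZVP//B3LYP-D3(BJ)/def2-SVP in the gas phase was 6.7 kcal/mol too high.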